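The problem: the amine `CCNC(C)(C)C` falls apart into three molecules, `C[C:9](C)([NH:2][CH2:3][CH3:7])[CH3:8]>>C[C:9](C)=[CH2:8].[NH:2]=[CH2:3].[CH4:7]`. How high is the barrier above the reactant, and what are the distances C7-H8, C8-H8, C9-N2 and C3-C7 at the transition state? The energies are electronic energies at B3LYP-D3/TZVP in the gas phase, each side as the set optimised it, each molecule on its own: the energies and the saddle point come from the RGD1 data set, which assigned the saddle point to this reaction with a trained classifier and reports no path followed from it at a DFT level. Ours are the bond orders (Wiberg, IAO basis) and the IAO charges, at B3LYP-D3(BJ)/def2-SVP on the set's geometries.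

Which bonds change? In the reactant H8 sits on C8, a methyl carbon of the tert-butyl group, and C7 is the terminal methyl carbon of the ethyl group. In the products the former H8 is bonded to C7. C7-H8 forms, while C8-H8, C9-N2 and C3-C7 break. C9-C8 rises to a double bond, and C3-N2 rises to a double bond as well.

What shape does the saddle point have? The reacting atoms H8, C8, C9, N2, C3 and C7 form a ring of six atoms.

What would one expect for the barrier? The forecaster reasoned that the hydrogen has no pi bond to go to and that a saturated methyl carbon would have to take it up while being expelled. It reasoned that three sigma bonds break with hardly any pi help, so the barrier should be very high. The forecaster thought the tertiary carbon and the nitrogen lone pair would ease this only slightly.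

What would one expect for the geometry? The forecaster pictured the departing methyl group as substantially detached from C3. It expected the hydrogen to sit somewhat closer to C8 than to C7, since it thought of the leaving methyl as carbanion-like.

How high is the climb? The calculation finds a 91.2 kcal/mol barrier above the reactant. The blind forecast of 100.0 kcal/mol for the barrier came out 8.8 kcal/mol too high. The three products lie at a reaction energy that comes to 32.4 kcal/mol. For the back reaction this leaves a reverse barrier of 58.8 kcal/mol above the separate products.

Where do the atoms of the ring stand? The optimised saddle point has lengths of 1.33 Å for C7-H8 and 1.50 Å for C8-H8 and 1.61 Å for C9-N2 and 2.47 Å for C3-C7 at the transition state. The guess that the hydrogen would sit closer to C8 than to C7 did not hold. On the new bond to hydrogen: the forecast of 1.50 Å for C7-H8 came out 0.17 Å too long. As for the methyl group and C3, the forecast of 2.10 Å for C3-C7 came out 0.37 Å too short.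

How far has each bond changed? In bond order, C3-C7 has made 73% of its change in bond order, and C9-N2 has made 23% of its change in bond order. For the hydrogen, C7-H8 has made 57% of its change in bond order, and C8-H8 has made 59% of its change in bond order.

In short: a barrier of 91.2 kcal/mol above the reactant at B3LYP-D3/TZVP; C7-H8 at 1.33 Å and C8-H8 at 1.50 Å and C9-N2 at 1.61 Å and C3-C7 at 2.47 Å at the transition state.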